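The methyl member is drawn as `C/[CH:7]=[CH:5]/C.Fc1cc(F)cc([C:10](=[O:3])[O:1][OH:9])c1>>C[C@@H:7]1[C@@H:5](C)[O:9]1.Fc1cc(F)cc([C:10]([OH:3])=[O:1])c1`. The hydroxymethyl member is drawn as `C/[CH:7]=[CH:5]/CO.Fc1cc(F)cc([C:10](=[O:3])[O:1][OH:9])c1>>C[C@@H:7]1[C@@H:5](CO)[O:9]1.Fc1cc(F)cc([C:10]([OH:3])=[O:1])c1`.

The two reactions shown share their class: either one, taken from left to right as drawn, is an epoxidation of an alkene by a peracid (the Prilezhaev reaction).

The methyl member and the hydroxymethyl member share one peracid on the left-hand side, with two fluorine atoms on its aromatic ring, and each pairs it with an alkene that bears a methyl group on C7. On the right-hand side, each has an epoxide and the carboxylic acid with that same aromatic ring. The right-hand side has three bonds that the left-hand side lacks: C7-O9 and C5-O9 close a three-membered ring of C5, C7 and O9, and H9-O3 gives the acid its hydroxyl group. Two bonds are gone: O9-O1 and O9-H9. C7-C5 drops to a single bond, C10-O3 drops to a single bond, and O1-C10 rises to a double bond. O9 belongs to the peracid on the left-hand side and to the epoxide on the right-hand side.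

The one group that is changed stands on C5: a methyl group in the methyl member, a hydroxymethyl group in the hydroxymethyl member. C5 is an atom whose bonds change. On the left-hand side the group sits on this atom as an alkene carbon, and on the right-hand side on the same atom as a ring carbon of the epoxide. In the hydroxymethyl member, the hydroxyl oxygen stands two bonds from C5 on each side.

Gas phase and electronic energy are common to the four reaction energies; both reaction energies are defined alike: the difference between the separate, relaxed molecules of the two sides, with the left-hand side subtracted; structures are not part of the comparison: reactants and products are those optimised at B3LYP-D3(BJ)/def2-SVP for both levels; lower means more negative or less positive, and a lower member is named only where the two differ by more than 1.0 kcal/mol.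

At M06-2X/def2-TZVP the methyl member shows a reaction energy of -56.6 kcal/mol, the hydroxymethyl member one of -58.5 kcal/mol: a difference of 1.9 kcal/mol, and the hydroxymethyl member lies lower.

The methyl member has a reaction energy of -53.5 kcal/mol at ωB97M-V/def2-TZVP, the hydroxymethyl member one of -55.4 kcal/mol, so that the hydroxymethyl member lies 1.9 kcal/mol lower.

Subtracting the methyl member's reaction energy from the hydroxymethyl member's gives the energy of a formal exchange: the hydroxymethyl member's reaction forwards, the methyl member's backwards.

Between M06-2X/def2-TZVP and ωB97M-V/def2-TZVP the shifts in reaction energy are +3.1 kcal/mol for the methyl member, +3.1 kcal/mol for the hydroxymethyl member; the difference is -1.9 kcal/mol both times: unchanged to the tenth.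

Within the class (570 counted pairs from 412 reactions), this change of level shifts a reaction energy by 3.1 kcal/mol and the difference within a pair by 0.1 kcal/mol, median sizes; in eight pairs out of ten the difference changes by at most 0.4 kcal/mol; a lower member is named at M06-2X/def2-TZVP in 315 pairs; at ωB97M-V/def2-TZVP that member stays lower in 292, gives way in none, and the call is too close in 23; this pair was itself counted.

Looking ahead to the next pair of this class, no correction is applied: the difference at M06-2X/def2-TZVP is taken over at ωB97M-V/def2-TZVP, and eight times out of ten that misses by 0.4 kcal/mol or less; of the 315 ranked pairs the ranking survives in 292; for a single reaction energy the median shift is 3.1 kcal/mol, two times the difference's 0.1 kcal/mol or more; agreement between the two settings is counted; the accuracy of either level is a separate matter.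

In this pair the difference is the same to the tenth at both settings, within the rule's 0.4 kcal/mol; the ranking is the same both times: the hydroxymethyl member lies lower at M06-2X/def2-TZVP and at ωB97M-V/def2-TZVP.

How often such an estimate holds was counted on some computed cases of the class; for further cases it may hold less often.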